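The forecaster thought at once of one chain carrying both reacting parts. I write the step down: `CC(C)/[C:4](=[CH:7]\COC[CH:6]=[CH2:5])[CH:2]=[CH2:3]>>CC(C)[C:4]1=[CH:2][CH2:3][CH2:5][C@@H:6]2COC[C@@H:7]21`. The step drawn here, read from left to right, is an intramolecular Diels-Alder reaction.

I read the drawing now. C4 bears the isopropyl group. C4 is double-bonded to C7 and single-bonded to C2, and C2 is double-bonded to C3. That is the conjugated part. The isolated double bond is C6-C5. A methylene, an oxygen and a methylene link C7 to C6. Two bonds form: C7-C6 and C3-C5. C4-C2 rises to a double bond. C7-C4, C2-C3 and C6-C5 each drop to a single bond. The product has a six-membered carbon ring fused to a five-membered ring that holds the oxygen. That is all the drawing gives me.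

Now the barrier. The forecaster reasoned that the step should be thermal and neutral, since it saw no withdrawing group on the alkene and only alkyl groups on the diene. It expected help from the tether. It expected a cost from closing the five-membered ring. It expected a further cost from the isopropyl group on C4 as the diene took the shape it would need, which is probably mistaken, since a bulky group on an inner carbon usually helps a diene reach that shape. It guessed a figure for the barrier.

I take the lengths next. The forecaster reasoned that the tether would pull C7 and C6 together before C3 and C5 could meet. It expected unequal progress, with C7-C6 the shorter bond at the saddle point. It thought the isopropyl group on C4 would push the same way. It guessed one length for each bond. The forecaster judged that neither bond would be near its final length and that neither would be very long. It concluded that the transition state would be central.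

I turn to the calculation. How high is the climb? Unless something else is named, an energy here is an electronic energy at ωB97M-V/def2-TZVP on geometries from B3LYP-D3(BJ)/def2-SVP in the gas phase and a barrier is counted from the minimum at the reactant end of the path. For this step the calculation gives a 23.8 kcal/mol barrier in electronic energy above the minimum at the reactant end of the path at ωB97M-V/def2-TZVP//B3LYP-D3(BJ)/def2-SVP in the gas phase. The blind forecast of 26.0 kcal/mol for the barrier in electronic energy above the minimum at the reactant end of the path at ωB97M-V/def2-TZVP//B3LYP-D3(BJ)/def2-SVP in the gas phase turned out 2.2 kcal/mol too high. The step as a whole comes to a -40.0 kcal/mol reaction energy in electronic energy between the minima at the two ends of the path at ωB97M-V/def2-TZVP//B3LYP-D3(BJ)/def2-SVP in the gas phase.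

Now the saddle point itself. I start on the tether side, where the optimised structure has C7-C6 at 2.26 Å at the transition state. The forecast of 2.15 Å for C7-C6 turned out 0.11 Å too short, which counts as a hit. The product end of the path has C7-C6 at 1.56 Å at the product end of the path. At the other end of the diene I find C3-C5 at 2.29 Å at the transition state. The forecast of 2.35 Å for C3-C5 turned out 0.06 Å too long, which counts as a hit. The product end of the path has C3-C5 at 1.54 Å at the product end of the path.

Now the bond orders. The bond orders are of Wiberg's kind, in the IAO basis and the charges are IAO charges, at B3LYP-D3(BJ)/def2-SVP. The bond order of C7-C6 at the transition state, 0.30, and that of C3-C5, 0.34, are about the same. Among the bonds drawn double in the reactant, I read C7-C4 with a bond order of 1.48 at the transition state, C2-C3 with a bond order of 1.54 and C6-C5 with a bond order of 1.56. In the middle of the diene I find C4-C2 with a bond order of 1.34. I look at the path as a whole: along the path the bonds change in one stage, and along the path C3-C5 and C7-C6 change together. How far have the new bonds come? C7-C6 stands at 31% of its change in bond order at the transition state, and C3-C5 stands at 34% of its change in bond order. On average the two forming bonds stand at 33% of their change in bond order. The blind forecast that the transition state would be central does not hold: the transition state is early.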